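In `N[CH:9]1[NH:1][C:6](=O)[CH2:8]1>>[H]/[N:1]=[CH:9]/N.O=[C:6]=[CH2:8]`, C9-C8 and N1-C6 have to break, while C8-C6 and C9-N1 each rise to a double bond; nothing forms between atoms that are not already joined. Its class: steps of two public data sets, computed anew, in which bonds between the same elements form, break and change their order in the same pattern.

The reactant is a four-membered lactam, an azetidinone with an amino group on the ring carbon next to nitrogen. Its ring runs from N1 through C6, C8 and C9 and back to N1. N1 is the amide nitrogen and bears one hydrogen. C6 is the carbonyl carbon, with its oxygen outside the ring. C8 is a methylene carbon between C6 and C9. C9 bears one hydrogen and the amino group, so it is bonded to two nitrogens, N1 in the ring and the amino nitrogen outside it. C9-C8 joins two saturated carbons, and N1-C6 is the amide bond of the lactam. These two bonds share no atom and stand opposite each other in the ring. At the saddle point the reacting atoms N1, C6, C8 and C9 form a ring of four atoms.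

One molecule gives two, and neither has a ring. New in ketene, `[CH2:8]=[C:6]=O`, is the carbon-carbon double bond C8-C6, with C6 keeping its oxygen and C8 its two hydrogens. New in formamidine, `[H]/[N:1]=[CH:9]/N`, is the carbon-nitrogen double bond C9-N1, with C9 keeping its hydrogen and amino group and N1 its hydrogen. As drawn, no hydrogen changes its atom, and no bond to the carbonyl oxygen or to the amino nitrogen changes.

The geometries come from B3LYP-D3(BJ)/def2-SVP; the barriers, electronic energies in the gas phase, count from the minimum at the reactant end of the path. This step's barrier reads 48.8 kcal/mol at M06-2X/def2-TZVP and 50.1 kcal/mol at ωB97M-V/def2-TZVP, a move by +1.3 kcal/mol. The 85 steps of its class computed alike show +0.6 kcal/mol in the median for that change, eight of ten between -0.3 kcal/mol and +1.7 kcal/mol: this step lies inside that span. A next step of this class computed alike: its barrier at M06-2X/def2-TZVP plus the class's median, give or take 1.1 kcal/mol, is what to expect at ωB97M-V/def2-TZVP: it held in eight of ten or more of these steps. For this step too the sum came within the allowance: 49.4 kcal/mol, 0.7 kcal/mol from its barrier at ωB97M-V/def2-TZVP; with nothing added the two barriers lie 1.3 kcal/mol apart; this step is itself among the 85 steps counted.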